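On seeing `[CH:2]#[N+:3][CH2-:1].C/[CH:8]=[CH:5]\C1OCCO1>>C[C@H:8]1[CH2:1][N:3]=[CH:2][C@H:5]1C1OCCO1`, the forecaster thought first of a very reactive dipole and an alkene without strong activation. The step drawn here, read from left to right, is a 1,3-dipolar cycloaddition of a nitrile ylide to an alkene. Partner A is `[CH:2]#[N+:3][CH2-:1]`, which bears C1, C2 and N3, and partner B is `C/[CH:8]=[CH:5]\C1OCCO1`, which bears C5 and C8. In partner A, N3 stands between C2, the end that bears one hydrogen and is tied to nitrogen by a triple bond, and C1, a methylene end with the formal negative charge; N3 carries the formal positive charge. In partner B, C5 and C8 share the double bond, C8 bears a methyl group and C5 bears a ring with two oxygen atoms. That ring is saturated and five-membered. The two substituents are drawn cis on the double bond. Two bonds form, C2-C5 and C1-C8, and C5-C8 drops to a single bond. The ring of the product holds C1, N3, C2, C5 and C8, with N3 double-bonded to C2, and it puts the methyl group and the oxygen ring on neighbouring atoms. Both C5 and C8 are stereocentres in the product as drawn. Every heavy atom of both partners ends up in the product, and no bond is drawn as breaking.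

The forecaster reasoned that the high-lying occupied orbital of the dipole would donate into the empty orbital of the alkene. The forecaster expected the two substituents on one side of the alkene to raise the barrier above the complex slightly. The forecaster argued that C1 should carry the largest share of the occupied orbital and that C2 should be the electrophilic end, but was probably mistaken: in the usual picture of this nitrile ylide, C2 carries the largest share and is the nucleophilic end. It reasoned that C1 should engage C8 because C8 carries only a methyl group. C2-C5 was expected to lag because C5 should be shielded by the acetal ring. From this the forecaster pictured C1-C8 as the shorter forming bond at the transition state and C2-C5 as the longer one. The forecaster assumed a strongly exothermic step. The forecaster concluded that such a step with long forming bonds should have an early transition state. The ylide should only begin to bend and the alkene should be only slightly pyramidalized.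

The account of the calculation begins at the saddle point. The optimised transition state has a single imaginary frequency of 356i cm-1. The path has a single stage. What distances does this structure hold? The optimised geometry has C2-C5 measuring 2.41 Å at the transition state, and the forecast of 2.75 Å for C2-C5 turned out 0.34 Å too long. The other forming bond appears as C1-C8 measuring 2.52 Å. The forecast of 2.25 Å for C1-C8 turned out 0.27 Å too short. Set side by side, C1-C8 at the transition state, 2.52 Å, is longer than C2-C5, 2.41 Å. In the motion across the saddle point, C2-C5 makes up 48% of the stretching of the two forming bonds in the imaginary mode, and C1-C8 makes up 52% of the stretching of the two forming bonds in the imaginary mode. For comparison, the finished ring has C2-C5 measuring 1.52 Å at the product end of the path and C1-C8 measuring 1.55 Å.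

The next question is how much bonding has set in at this geometry; the bond orders are of Wiberg's kind, in the IAO basis and the charges are IAO charges, at B3LYP-D3(BJ)/def2-SVP. The new contacts appear as C2-C5 with a bond order of 0.22 at the transition state and C1-C8 with a bond order of 0.23. Inside the partners stand C5-C8 with a bond order of 1.66 and N3-C1 with a bond order of 1.45. The two forming bonds have made 23% of their change in bond order on average. On the look of the transition state, the blind forecast that the transition state would be early holds: this is an early transition state.

What passes between the partners at this point? Here partner A has given up 0.09 e of charge at the transition state, and partner B has taken up 0.09 e of charge at the transition state. Among the frontier orbitals of the partners, the calculation places the HOMO of partner A at -5.8 eV at B3LYP-D3(BJ)/def2-SVP and the LUMO of partner B at 0.2 eV at B3LYP-D3(BJ)/def2-SVP. Of the two pairings of these orbitals, the gap from the HOMO of partner A to the LUMO of partner B at B3LYP-D3(BJ)/def2-SVP, 5.9 eV, is smaller than the gap from the HOMO of partner B to the LUMO of partner A at B3LYP-D3(BJ)/def2-SVP, 6.4 eV.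

How much energy does the step involve? Unless something else is named, an energy here is an electronic energy at ωB97M-V/def2-TZVP on geometries from B3LYP-D3(BJ)/def2-SVP in the gas phase and a barrier is counted from the complex of the two partners. From one end of the path to the other, the calculation arrives at a reaction energy of -72.7 kcal/mol in electronic energy between the minima at the two ends of the path at ωB97M-V/def2-TZVP//B3LYP-D3(BJ)/def2-SVP in the gas phase. Reaching the geometry of the transition state costs each partner energy, and the electronic distortion energy of partner A at B3LYP-D3(BJ)/def2-SVP in the gas phase, 10.5 kcal/mol, is larger than that of partner B, 4.6 kcal/mol. The 10.5 kcal/mol of electronic energy to distort partner A, the 4.6 kcal/mol of electronic energy to distort partner B and the electronic interaction energy of -10.7 kcal/mol between them add up to the barrier of 4.4 kcal/mol in electronic energy above the separated molecules at B3LYP-D3(BJ)/def2-SVP in the gas phase. The climb itself comes out as a barrier that comes to 12.4 kcal/mol in electronic energy above the complex of the two partners at ωB97M-V/def2-TZVP//B3LYP-D3(BJ)/def2-SVP in the gas phase. The blind forecast of 9.0 kcal/mol for the barrier in electronic energy above the complex of the two partners at ωB97M-V/def2-TZVP//B3LYP-D3(BJ)/def2-SVP in the gas phase turned out 3.4 kcal/mol too low.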